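Take the bonds to be made in `Fc1ccccc1[C:9]#[N+:5][S-:4].c1csc([C:8]#[CH:3])c1>>Fc1ccccc1-[c:9]1[n:5][s:4][c:8](-c2cccs2)[cH:3]1`: C9-C3 and S4-C8 form, and nothing breaks outright. Two other bonds change order, C9-N5 and C3-C8. Each is drawn as a triple bond on the left and as a bond of the new ring on the right.

The left-hand partner is a carbon-nitrogen triple bond with a sulfur on the nitrogen. C9 carries a phenyl ring with fluorine on the carbon next to the point of attachment, N5 bears a formal plus charge, and S4 is the terminal atom with a formal minus charge. The right-hand partner is an alkyne on a thiophene. C8 is joined to the thiophene carbon next to the ring sulfur, and C3 is the terminal alkyne carbon with its hydrogen.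

C9, N5 and S4 make a chain, and its two ends, C9 and S4, are the atoms that take the new bonds. The alkyne offers two carbons and can meet that chain either way round. As drawn, S4 goes to C8, the carbon bearing the thiophene, and C9 goes to C3, the carbon bearing hydrogen.

Now count the bonds atom by atom. C9 starts with three bonds to N5 and one to the fluorophenyl ring, and in the product it also holds C3. C8 starts bonded to C3 and the thiophene, and in the product it also holds S4. S4 starts with one bond and ends with two.

The product is a five-membered ring of one sulfur, one nitrogen and three carbons, running S4, N5, C9, C3, C8 and back to S4. The plus on N5 and the minus on S4 are gone as drawn. The fluorophenyl ring stays on C9, the thiophene stays on C8, and C3 keeps its hydrogen, so the two rings end up on the carbons either side of C3.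

How high is this step?

No structure was relaxed in a solvent: each number there rests on single points at the gas-phase geometries and is set against the gas phase; energies are electronic, at B3LYP-D3(BJ)/def2-SVP, the barrier counted from the complex of the two partners; 0.5 kcal/mol or less counts as about the same. The calculation gives this step a barrier of 18.0 kcal/mol in the gas phase. In the conductor-like model acetonitrile raises the barrier by 0.7 kcal/mol and toluene raises it by 0.4 kcal/mol: the second counts as about the same as in the gas phase. In SMD acetonitrile raises the barrier by 0.3 kcal/mol and toluene raises it by 0.1 kcal/mol: both count as about the same as in the gas phase. For each solvent the two continuum models, the conductor-like one and SMD, give barriers within 0.5 kcal/mol of each other. By charge is meant the IAO charge. The labelled atoms are C9, N5 and S4 of the chain and the alkyne carbons C8 and C3, and at them C9-C3 and S4-C8 form while C9-N5 and C3-C8, drawn triple, become ring bonds. Signs aside, the labelled atoms bear about as much charge at the transition state as at the reactant end of the path. Take 100 steps computed alike whose labelled atoms bear about as much charge, signs aside, at the transition state: acetonitrile in the conductor-like model lowers the barrier in 46 of them, leaves it about the same in 36 and raises it in 18; this step is among the 18 with the higher barrier; in SMD acetonitrile leaves this step's barrier about the same.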